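The bonds we have to make and change stand in the drawing on our board, `F/[CH:7]=[C:6](\Cl)[CH+][CH:9]=[CH2:4]>>F[C@H:7]1[CH2:4][CH+:9]C=[C:6]1Cl`. C4-C7 forms as the new bond. C4-C9 drops to a single bond, C6-C7 drops to a single bond, and the bond from C6 to the unlabelled CH carbon rises to a double bond. The carbon bearing fluorine is C7, the carbon bearing chlorine is C6, and the cation is drawn open on the left and in a ring on the right. The drawn product carries a five-membered ring.

The step drawn here, read from left to right, is a 4 pi electrocyclic ring closure of a pentadienyl cation.

Now we ask what we mean when we say "the barrier" of this step. How high is the saddle point? Which kind of energy are we quoting? From which point do we start counting?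

We need a convention before we write anything down: barriers are counted from the reactant at its lowest located minimum; unless something else is named they are given in electronic energy, in the gas phase, at ωB97M-V/def2-TZVP//B3LYP-D3(BJ)/def2-SVP. On that footing, our saddle point stands at a 10.8 kcal/mol barrier in electronic energy above the reactant at its lowest located minimum at ωB97M-V/def2-TZVP//B3LYP-D3(BJ)/def2-SVP in the gas phase.

Let us walk along the kinds of energy, one at a time. With the vibrational ground level brought in, the board carries a 10.4 kcal/mol barrier in electronic energy with zero-point energy above the reactant at its lowest located minimum at ωB97M-V/def2-TZVP//B3LYP-D3(BJ)/def2-SVP in the gas phase. As for the shift, going from electronic energy to electronic energy with zero-point energy at B3LYP-D3(BJ)/def2-SVP in the gas phase moves the barrier, counted from the reactant at its lowest located minimum, by 0.4 kcal/mol, which counts as about the same.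

Enthalpy is our next stop, and here the calculation has a 9.7 kcal/mol barrier in enthalpy above the reactant at its lowest located minimum at ωB97M-V/def2-TZVP//B3LYP-D3(BJ)/def2-SVP in the gas phase. Going from electronic energy to enthalpy at B3LYP-D3(BJ)/def2-SVP in the gas phase lowers the barrier, counted from the reactant at its lowest located minimum, by 1.1 kcal/mol.

Free energy comes next, with an 11.3 kcal/mol barrier in free energy (harmonic, 1 atm) above the reactant at its lowest located minimum at ωB97M-V/def2-TZVP//B3LYP-D3(BJ)/def2-SVP in the gas phase. Once more we note the shift: going from electronic energy to free energy (harmonic, 1 atm) at B3LYP-D3(BJ)/def2-SVP in the gas phase moves the barrier, counted from the reactant at its lowest located minimum, by 0.5 kcal/mol, which counts as about the same.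

The soft vibrations get a treatment of their own: in the scheme after Grimme, each vibration's entropy lies between that of a harmonic oscillator and that of a free rotor, the softer vibrations sitting closer to the rotor, while zero-point energy and enthalpy stay harmonic. With that scheme we write an 11.2 kcal/mol barrier in free energy (low modes after Grimme, 1 atm) above the reactant at its lowest located minimum at ωB97M-V/def2-TZVP//B3LYP-D3(BJ)/def2-SVP in the gas phase. Its shift reads the same way: going from electronic energy to free energy (low modes after Grimme, 1 atm) at B3LYP-D3(BJ)/def2-SVP in the gas phase moves the barrier, counted from the reactant at its lowest located minimum, by 0.4 kcal/mol, which counts as about the same.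

What about the standard state? Our harmonic treatment now gives an 11.3 kcal/mol barrier in free energy (harmonic, 1 M) above the reactant at its lowest located minimum at ωB97M-V/def2-TZVP//B3LYP-D3(BJ)/def2-SVP in the gas phase. The scheme after Grimme gives an 11.2 kcal/mol barrier in free energy (low modes after Grimme, 1 M) above the reactant at its lowest located minimum at ωB97M-V/def2-TZVP//B3LYP-D3(BJ)/def2-SVP in the gas phase.

Then there is the starting point of the count. The minimum at the reactant end of the path is a starting point of its own. From there, we have a 2.6 kcal/mol barrier in electronic energy above the minimum at the reactant end of the path at ωB97M-V/def2-TZVP//B3LYP-D3(BJ)/def2-SVP in the gas phase.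

Where does the step lead?

The step has a reaction energy in electronic energy between the minima at the two ends of the path at B3LYP-D3(BJ)/def2-SVP in the gas phase that comes to -21.6 kcal/mol.

The step also has a reaction energy in electronic energy between the minima at the two ends of the path at ωB97M-V/def2-TZVP//B3LYP-D3(BJ)/def2-SVP in the gas phase that comes to -26.1 kcal/mol.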